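`C/[N:8]=[CH:9]/[CH:3]=[C:5](/c1ccc(Br)cc1)[O:1][C:6](C)=O`

Take N8-C6 and O1-C6, the bonds that have to be made and broken, and find them in the reaction as drawn: `C/[N:8]=[CH:9]/[CH:3]=[C:5](/c1ccc(Br)cc1)[O:1][C:6](C)=O>>C[N:8](/[CH:9]=[CH:3]\[C:5](c1ccc(Br)cc1)=[O:1])[C:6](C)=O`. The step drawn here, read from left to right, is a 1,5-shift of an acyl group from oxygen to nitrogen.

What are you starting from? An open chain in which an imine and an enol acetate share one backbone. Walk along it from the nitrogen. N8 bears a methyl group and is doubly bonded to C9. C9 carries one hydrogen and a single bond to C3. C3 carries one hydrogen as well and is doubly bonded to C5. C5 bears a para-bromophenyl group and O1. O1 links C5 to C6, and C6 is the carbonyl carbon of the acetyl group, with its methyl group and its own carbonyl oxygen.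

Which atom receives the acetyl group? N8, at the other end of the chain. N8-C6 forms and O1-C6 breaks, and C6 keeps its methyl group and its carbonyl oxygen. Does anything else have to change? Yes, the backbone between the two ends. Read along it: N8-C9 drops to a single bond, C9-C3 rises to a double bond, C3-C5 drops to a single bond, and C5-O1 rises to a double bond. Does any hydrogen change its atom? No: C9 and C3 each keep theirs, and the methyl group stays on N8.

What do you end with? An open-chain ketone with O1 as the carbonyl oxygen on C5, and an amide nitrogen at N8, which now bears the methyl group, the acetyl group and C9.

Counted from the reactant at its lowest located minimum: electronic energies, gas phase, geometries from B3LYP-D3(BJ)/def2-SVP throughout. Between M06-2X/def2-TZVP and ωB97M-V/def2-TZVP this step's barrier moves by -0.6 kcal/mol: from 10.9 kcal/mol to 10.3 kcal/mol. That move has a median of -0.8 kcal/mol in its class (96 steps computed alike) and runs from -1.8 kcal/mol to -0.5 kcal/mol in eight of ten: this step lies inside that span. For a next step of this class computed alike: add the class's median to the barrier at M06-2X/def2-TZVP and allow for 1.0 kcal/mol: in eight of ten or more of these steps the sum lay that near the barrier at ωB97M-V/def2-TZVP. For this step the sum is 10.1 kcal/mol and the barrier at ωB97M-V/def2-TZVP 10.3 kcal/mol: 0.2 kcal/mol apart, within the allowance; with nothing added the two barriers lie 0.6 kcal/mol apart; this step is one of the 96 steps counted.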